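`C/[CH:4]=[CH:2]/[CH2:1][SiH2:3]c1ccc([N+](=O)[O-])cc1>>C[C@H:4]([CH:2]=[CH2:1])[SiH2:3]c1ccc([N+](=O)[O-])cc1`

`C[Si](C)(C)C[SiH2:3][CH2:1]/[CH:2]=[CH:4]/C>>C[Si](C)(C)C[SiH2:3][C@H:4](C)[CH:2]=[CH2:1]`

As drawn, from left to right, either reaction is a 1,3-silyl shift of an allylsilane.

The single change between the two structures is the group on Si3: a 4-nitrophenyl group in the 4-nitrophenyl member, a (trimethylsilyl)methyl group in the (trimethylsilyl)methyl member. Si3 is a reacting atom, so the changed group sits directly on an atom that both loses and gains a bond. In the 4-nitrophenyl member, a ring carbon is joined to Si3 and the nitro group stands at the para position of the benzene ring. In the (trimethylsilyl)methyl member, a methylene carbon is joined to Si3, and that carbon carries a trimethylsilyl group, which puts a further silicon atom one carbon away from Si3. The rest of the two molecules is alike. Si3 also carries two hydrogens and is bonded to C1, the methylene end of a four-carbon chain. C1 is joined to C2, C2 is double-bonded to C4, and C4 bears a methyl group. In both reactions the Si3-C4 bond forms and the Si3-C1 bond breaks. C2-C4 drops to a single bond and C1-C2 rises to a double bond. Each product has Si3 on C4, which also carries the methyl group, one hydrogen and a vinyl group made of C2 and C1. C4 is a stereocentre in the products.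

A gap is called only where it is larger than 1.0 kcal/mol; the geometries come from B3LYP-D3(BJ)/def2-SVP for both levels; the two barriers have one kind of zero: the reactant at its lowest located minimum; every barrier below is an electronic energy in the gas phase.

At M06-2X/def2-TZVP the barrier is 44.7 kcal/mol for the 4-nitrophenyl member and 46.7 kcal/mol for the (trimethylsilyl)methyl member: the 4-nitrophenyl member has the lower one, by 2.0 kcal/mol.

The 4-nitrophenyl member's barrier stands at 46.0 kcal/mol and the (trimethylsilyl)methyl member's at 47.9 kcal/mol at ωB97M-V/def2-TZVP, a gap of 1.9 kcal/mol with the 4-nitrophenyl member as the lower.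

Going from M06-2X/def2-TZVP to ωB97M-V/def2-TZVP, the barrier of the 4-nitrophenyl member moves by +1.3 kcal/mol, that of the (trimethylsilyl)methyl member by +1.2 kcal/mol; with its sign, as the (trimethylsilyl)methyl member's barrier less the 4-nitrophenyl member's, the gap reads +2.0 kcal/mol and then +1.9 kcal/mol: a move of 0.1 kcal/mol.

Among 245 counted pairs that 186 reactions of the class form, the median size of a barrier's move is 1.4 kcal/mol, that of a gap's move 0.2 kcal/mol; 0.6 kcal/mol or less holds for eight of ten gaps; 153 of the pairs have a gap that is called at M06-2X/def2-TZVP: at ωB97M-V/def2-TZVP the order is kept in 140 of these, turned round in none and too close to call in 13; this pair is among those counted.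

As for a further pair of this class, carry the gap over from M06-2X/def2-TZVP to ωB97M-V/def2-TZVP unchanged and allow 0.6 kcal/mol, which covers eight cases of ten; against a gap's 0.2 kcal/mol, a barrier's own median move is 1.4 kcal/mol: twice as much or more; these numbers are on the change of level alone, not on how true either level is.

With 0.1 kcal/mol, the move of this pair's gap lies within the 0.6 kcal/mol that eight of ten keep; the order of the two holds, with the 4-nitrophenyl member the lower at M06-2X/def2-TZVP as at ωB97M-V/def2-TZVP.

How often such an estimate holds was counted on some computed cases of the class; for further cases it may hold less often.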